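What does changing a 3-fluorophenyl group on the carbonyl carbon to a 2-chlorophenyl group do to the barrier of this rearrangement?

Let us take it slowly, and start with the drawn molecules, `[N-:8]=[N+:3]=[N:6][C:2](=O)[c:4]1ccccc1Cl` and `[N-:8]=[N+:3]=[N:6][C:2](=O)[c:4]1cccc(F)c1`. Both have the same azide chain: C2 is the carbonyl carbon, it holds N6, and N6 runs on to N3 and N8. C2 also holds a benzene ring through C4. In the 2-chlorophenyl member the chlorine stands on the ring carbon right next to C4, the ortho position. In the 3-fluorophenyl member the fluorine stands on the ring carbon beyond that one, the meta position. Neither halogen stands on an atom that gains or loses a bond. The drawing also tells us what must happen: C4-N6 forms, C4-C2 breaks, N6-N3 breaks, and N3 and N8 leave as dinitrogen.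

What would the two halogens do? A forecaster worked on this from the structures alone. The forecaster pictured C4 taking on some positive character in a bridged transition state. It reasoned that the barrier should respond to how well the ring can support that charge at C4 and at the ortho and para carbons. The forecaster expected the meta fluorine to act through its inductive pull alone, which would make C4 a poorer nucleophile toward N6. It expected the ortho chlorine to offset part of a weaker inductive pull by lone-pair donation, and that donation should help the bridged transition state. The forecaster also thought the chlorine would twist the carbonyl azide group out of the ring plane, and that this would lift the starting point. It concluded that the 2-chlorophenyl member would have the lower barrier, and it guessed the size of the gap.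

What follows is electronic energy at ωB97M-V/def2-TZVP on geometries from B3LYP-D3(BJ)/def2-SVP in the gas phase wherever nothing else is named, with each barrier counted from the reactant at its lowest located minimum. The blind forecast that the 2-chlorophenyl member would have the lower barrier holds: the barrier in electronic energy above the reactant at its lowest located minimum at ωB97M-V/def2-TZVP//B3LYP-D3(BJ)/def2-SVP in the gas phase for the 2-chlorophenyl member, 27.0 kcal/mol, is lower than that for the 3-fluorophenyl member, 31.9 kcal/mol. As to the size of the difference, the blind forecast of 1.5 kcal/mol for the gap by which the 2-chlorophenyl member would lie below the other, both barriers taken in electronic energy above the reactant at its lowest located minimum at ωB97M-V/def2-TZVP//B3LYP-D3(BJ)/def2-SVP in the gas phase, came out 3.4 kcal/mol too small. From the 3-fluorophenyl ring to the 2-chlorophenyl ring, the barrier in electronic energy above the reactant at its lowest located minimum at ωB97M-V/def2-TZVP//B3LYP-D3(BJ)/def2-SVP in the gas phase of the 2-chlorophenyl member lies 4.9 kcal/mol below that of the 3-fluorophenyl member.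

Now let us look at each transition state. The ring meets the reacting atoms at C4. The bonds to ask about now are the two at that carbon, C4-N6 and C4-C2. The bond orders are of Wiberg's kind, in the IAO basis, at B3LYP-D3(BJ)/def2-SVP. The two members are about the same in the C4-N6 distance, the C4-C2 distance, the N6-N3 distance, the share of its change in bond order that C4-N6 has made, the share of its change in bond order that C4-C2 has made and the share of its change in bond order that N6-N3 has made, all at the transition state. At the transition state of the 2-chlorophenyl member, C4-C2 and C4-N6 are about equally far along.

Then comes N6-N3, the bond that has to break for dinitrogen to leave. At the transition state of the 2-chlorophenyl member, N6-N3 is further along than C4-N6, and N6-N3 is further along than C4-C2 at the transition state of the 2-chlorophenyl member. The other ring gives the matching pair of facts: at the transition state of the 3-fluorophenyl member, C4-N6 is less advanced than N6-N3, and at the transition state of the 3-fluorophenyl member, C4-C2 is less advanced than N6-N3. As for the place on the path, the transition state is early in both members.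

Where does the step end? The products are dinitrogen with `O=C=Nc1ccccc1Cl` and with `O=C=Nc1cccc(F)c1`, and the reaction energy in electronic energy between the separate, relaxed molecules of the two sides at ωB97M-V/def2-TZVP//B3LYP-D3(BJ)/def2-SVP in the gas phase for the 3-fluorophenyl member, -53.3 kcal/mol, is higher than that for the 2-chlorophenyl member, -59.1 kcal/mol.

One more comparison concerns the barriers themselves: the barrier in electronic energy above the reactant at its lowest located minimum at B3LYP-D3(BJ)/def2-SVP in the gas phase for the 2-chlorophenyl member, 36.3 kcal/mol, is lower than that for the 3-fluorophenyl member, 41.1 kcal/mol.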